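I begin at the reactant end of the path, with every bond still as drawn. The step is `COC(OC)[C@H:5]1[CH:4]=[N:9][CH2:6]1>>COC(OC)/[CH:5]=[CH:4]\[N:9]=[CH2:6]`. As drawn, from left to right, this step is a four-electron ring opening of a 1-azetine.

I take the left side. It holds a four-membered ring. Walking round that ring I meet C5, C4, N9 and C6, and then C5 again. C4 and N9 share the double bond. C6 is a methylene carbon, joined to N9 and to C5. C5 carries one hydrogen and the dimethoxymethyl group, and it is the stereocentre as drawn. C4 carries one hydrogen.

Now the right side. It is an open chain with no ring left. The dimethoxymethyl group still stands on C5, and C6 is now a methylene end on N9. N9 stays bonded to C4 and to C6 on both sides.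

I compare the two sides bond by bond. C5-C6 breaks. C5-C4 rises to a double bond. N9-C6 rises to a double bond. C4-N9 drops to a single bond. That makes four bonds in play: one breaks and three change order. The whole change runs along the ring atoms. The carbon bearing the two methoxy groups stays as drawn.

What is open now is the path itself. I fix my terms. What follows is electronic energy at B3LYP-D3(BJ)/def2-SVP in the gas phase wherever nothing else is named, with each barrier counted from the minimum at the reactant end of the path. The bond orders are of Wiberg's kind, in the IAO basis and the charges are IAO charges.

How many stages does the path have? The path runs in one stage.

Where does the transition state lie? The transition state lies at 46% of the stretch of the path in which the bonds change.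

How does it stand by the progress of the bond changes? Judged by how far the bond changes have come, the transition state is central.

How high is it? I get a 37.0 kcal/mol barrier in electronic energy above the minimum at the reactant end of the path at B3LYP-D3(BJ)/def2-SVP in the gas phase. Beside it stands a 39.9 kcal/mol barrier in electronic energy above the minimum at the reactant end of the path at ωB97M-V/def2-TZVP//B3LYP-D3(BJ)/def2-SVP in the gas phase.

At what point of the stretch does the breaking bond C5-C6 reach its midpoint? C5-C6 is half changed at 49% of the stretch of the path in which the bonds change.

I go on along the path and watch C5-C6. 51% into the stretch of the path in which the bonds change, the electronic energy at B3LYP-D3(BJ)/def2-SVP in the gas phase stands at 36.5 kcal/mol above the minimum at the reactant end of the path; C5-C6 is 2.17 Å long (bond order 0.49).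

I hold to C5-C6 and walk on. 95% into that stretch the energy stands at 14.5 kcal/mol; C5-C6 is 2.52 Å long (bond order 0.13).

The point at 95% of that stretch is not the path's end: its energy stands 19.1 kcal/mol above the minimum at the product end of the path. For the whole step I have a -4.6 kcal/mol reaction energy in electronic energy between the minima at the two ends of the path at B3LYP-D3(BJ)/def2-SVP in the gas phase.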